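The forecaster could see the two reactants, `C/[CH:3]=[CH:1]/N` and `[H]/N=[CH:8]/[O:9]N`, the single product `[H]/N=[CH:8]/[CH:1](N)[CH:3](C)[O:9]N`, and the bonds that change. It could see no energy, no distance and no bond order. As drawn, C1 carries an amino group and is double-bonded to C3, which carries a methyl group. C8 is the imine carbon of the other reactant and is bonded to O9, which in turn carries an amino group. Between reactants and product, C1-C8 forms, C3-O9 forms and C8-O9 breaks. C1-C3 is drawn double in the reactant and single in the product. The reacting atoms C1, C3, O9 and C8 make up a ring of four atoms at the transition state.

The forecaster reasoned that a four-centre exchange of one sigma bond and one pi bond would be intrinsically costly. It expected the aminooxy group to leave C8 readily. The forecaster judged the alkene partner to be electron rich, and it expected positive charge on C8 and negative charge on O9 as the carbon-oxygen bond stretched. The forecaster argued that the polarity of the alkene partner would be mismatched. In the forecaster's view the amino group on C1 should make C3 the nucleophilic carbon, whereas the bond to the electrophilic C8 would have to come from C1. The forecaster concluded that this mismatch should keep the barrier above that of an ordinary nucleophilic addition. On the look of the transition state the forecaster weighed two effects. It expected the step to be exothermic, on the mistaken premise that it amounts to exchanging a weak carbon-oxygen bond for a strong carbon-carbon bond (in fact one carbon-oxygen bond replaces another, and the net trade is a carbon-carbon pi bond for a sigma bond). The forecaster thought that this should pull the transition state toward the reactant side, and it thought that the cost of the four-centre arrangement should push it back toward the middle. The forecaster therefore guessed a central transition state, with a stretched C8-O9 bond and a forming C1-C8 contact that should be the longer of the two.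

The energies are electronic energies at B3LYP-D3/TZVP in the gas phase, each side as the set optimised it, each molecule on its own: the energies and the saddle point come from the RGD1 data set, which assigned the saddle point to this reaction with a trained classifier and reports no path followed from it at a DFT level. Ours are the bond orders (Wiberg, IAO basis) and the IAO charges, at B3LYP-D3(BJ)/def2-SVP on the set's geometries.

The geometry of the four-membered ring comes next. The optimised saddle point has a C1-C8 distance of 1.79 Å at the transition state. For this forming bond, the forecast of 2.15 Å for C1-C8 is 0.36 Å longer than the calculated value. The bond that breaks appears with a C8-O9 distance of 1.65 Å. The forecast of 1.95 Å for C8-O9 is 0.30 Å longer than the calculated value. The remaining new contact of the ring is described by a C3-O9 distance of 1.99 Å, and C8-O9 at the transition state, 1.65 Å, is shorter than C3-O9, 1.99 Å.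

The bond orders tell how much of each change is present in this one picture. On the carbon-carbon bond: C1-C8 has made 63% of its change in bond order at the transition state. For the two bonds to oxygen, C3-O9 has made 38% of its change in bond order, and C8-O9 has made 44% of its change in bond order. The former double bond is found as C1-C3 with a bond order of 1.23. Across the ring, the three forming and breaking bonds have made 48% of their change in bond order on average, and the calculation assigns a synchronicity of 0.85 at the transition state. As to the position of the saddle point, the blind forecast that the transition state would be central holds: the transition state is central.

The energies close the account. Between the two sides the calculation gives a reaction energy that comes to -10.7 kcal/mol. The back reaction faces a 65.5 kcal/mol reverse barrier above the product. In the forward direction the saddle point stands at a barrier of 54.8 kcal/mol above the separate reactants. Against that figure, the blind forecast of 38.0 kcal/mol for the barrier lies 16.8 kcal/mol under the calculated value. A second calculation, at the more reliable ωB97M-V/def2-TZVP//B3LYP-D3(BJ)/def2-SVP and with each molecule at its lowest located minimum, gives this step a forward barrier of 63.6 kcal/mol.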